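Two reactions: `CC1([S@H+:6][SiH2-:9])CC1>>CC1([S:6][SiH3:9])CC1` and `CC(C)(C)C1([S@@H+:6][SiH2-:9])CC1>>CC(C)(C)C1([S:6][SiH3:9])CC1`.

The two reactions shown share their class: either one, taken from left to right as drawn, is a shift of a hydrogen from sulfur to silicon in the Lewis adduct of a silylene with a single thiol molecule, the second half of the insertion into the S-H bond, computed in the gas phase.

The single change between the two structures: a methyl group in the methyl member, a tert-butyl group in the tert-butyl member, each on the same carbon of the three-membered ring. On the left-hand side of either reaction stands the adduct: S6 bears a formal plus charge and carries H6, the ring carbon and Si9, while Si9 bears a formal minus charge and carries two hydrogens besides S6. On the right-hand side stands a neutral molecule: S6 holds the ring carbon and Si9, and Si9 carries three hydrogens, the former H6 among them. The right-hand side has the new Si9-H6 bond; the S6-H6 bond is gone, in both members. The changed group is attached to the ring carbon bonded to S6, on each side. That places it further off from S6, H6 and Si9.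

The same structures, optimised at B3LYP-D3(BJ)/def2-SVP, are used for both kinds of energy, and the harmonic frequencies come from that level; reaction energies are ranked with their signs, the more negative being the lower, and not ranked at 1.0 kcal/mol or less apart; neither the level nor the medium changes: each number is a reaction energy at B3LYP-D3(BJ)/def2-SVP in the gas phase; a reaction energy is, for both members, the difference between the reactant and the product, each at its lowest located minimum, left-hand side subtracted from right-hand side; in the free energies the temperature is 298.15 K and each molecule is an ideal gas at 1 atm.

For the reaction energy in electronic energy the calculation returns -43.4 kcal/mol for the methyl member and -42.0 kcal/mol for the tert-butyl member, so that the methyl member lies 1.4 kcal/mol lower.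

The methyl member's reaction energy in free energy amounts to -42.3 kcal/mol, the tert-butyl member's to -41.3 kcal/mol; the two differ by 1.0 kcal/mol: too close to call.

Subtracting the methyl member's reaction energy from the tert-butyl member's gives the energy of a formal exchange: the tert-butyl member's reaction forwards, the methyl member's backwards.

Between electronic energy and free energy the shifts in reaction energy are +1.1 kcal/mol for the methyl member, +0.7 kcal/mol for the tert-butyl member; with its sign, the difference is +1.4 kcal/mol before and +1.0 kcal/mol after the change, 0.4 kcal/mol apart.

In this class, where 123 pairs of 117 reactions are counted, one reaction energy shifts by 1.2 kcal/mol and a pair's difference by 0.6 kcal/mol (median sizes); in eight pairs out of ten the difference changes by 1.3 kcal/mol at most; a lower member can be named in electronic energy in 60 pairs: in free energy the same member is lower in 30, the other in none, and the call is too close in 30; this pair was itself counted for the class.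

For a pair of the class that was not counted, the difference in electronic energy serves as the estimate in free energy, to within 1.3 kcal/mol eight times out of ten; the lower member stays the lower in 30 of 60 pairs that can be ranked; a difference changes by 0.6 kcal/mol in the median, a reaction energy on its own shifts by 1.2 kcal/mol: at least twice as much; agreement between the two settings is counted; the accuracy of the harmonic treatment is a separate matter.

In this pair the difference changes by 0.4 kcal/mol, within the rule's 1.3 kcal/mol; in electronic energy the lower reaction energy belongs to the methyl member; in free energy the call is too close.

How often such an estimate holds was counted on some computed cases of the class; for further cases it may hold less often.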